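Bonds to account for, by label, in `[H]/N=[C:7](/N)[CH:2](C)[N:6]=[O:9]>>[H]/N=[C:7](N)\[N+:6]([O-:9])=[CH:2]\C`: C7-N6 to make, C2-C7 to break. The steps of one class all share one pattern of changing bonds between the same elements; in this step a carbon-nitrogen bond forms, a carbon-carbon bond breaks, a carbon-nitrogen single bond becomes a double bond and a nitrogen-oxygen double bond becomes a single bond; the members are steps that start from one molecule, taken from a public data set and computed anew. The class takes in which changing bonds share an atom and leaves out all else in a structure; in size the members go up to 8 non-hydrogen atoms.

The reactant is one open-chain molecule with no ring. C7 is the central carbon of an amidine unit: it carries an imino group, its hydrogen drawn explicitly, and an amino group, and its third neighbour is C2. C2 is a saturated carbon with four neighbours: one hydrogen, a methyl group, C7 and N6. N6 is the nitrogen of a nitroso group, joined to C2 by a single bond and to O9 by a double bond, and neither N6 nor O9 carries a formal charge. C2, C7 and N6 are the atoms that share the three carbon-nitrogen and carbon-carbon bonds on the list of changes. At the saddle point these three form a three-membered ring, and O9 lies outside it.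

The product is a nitrone. C2-N6 rises to a double bond and N6-O9 drops to a single bond. N6 now bears C2, C7 and O9 and a formal positive charge, and O9 bears a formal negative charge. C7 now has N6 as its third neighbour, and C2 has three neighbours: its hydrogen, its methyl group and N6.

The two barriers are taken from the minimum at the reactant end of the path; one level serves throughout, B3LYP-D3(BJ)/def2-SVP in the gas phase, for geometries and harmonic frequencies too; in this class one molecule passes through the saddle point. The energy that vibrations keep at absolute zero, the zero-point energy, differs between starting point and saddle point: that difference is added to the electronic barrier. This step's barrier goes from 40.1 kcal/mol in electronic energy to 37.7 kcal/mol with zero-point energy: by -2.4 kcal/mol. Counted over 31 of the class's steps, the correction has a median of -1.7 kcal/mol; the middle four fifths reach from -2.4 kcal/mol to -1.0 kcal/mol; the step told here lies at the lower end of that range. With only the electronic barrier of a further step in hand: take off 1.7 kcal/mol, keep 0.7 kcal/mol as margin; at least four of five counted steps lay inside. Tried on this step: 40.1 kcal/mol with 1.7 kcal/mol taken off comes to 38.4 kcal/mol; the calculation gives 37.7 kcal/mol: 0.7 kcal/mol off, inside the margin.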